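`c1cc(/[N:5]=[CH:6]/[C:4]2=[C:8]([CH3:1])CCC2)co1`

How high is the barrier of this step, and how far does the number differ from one level of theory to the next?

Begin with two bonds, H1-N5 and H1-C1, and find them in the reaction as drawn: `c1cc(/[N:5]=[CH:6]/[C:4]2=[C:8]([CH3:1])CCC2)co1>>c1cc([NH:5]/[CH:6]=[C:4]2/CCC[C:8]2=[CH2:1])co1`. The bond H1-N5 forms: H1 ends up on the nitrogen N5. The bond H1-C1 breaks: the methyl carbon C1 gives up that hydrogen and becomes a methylene end. Now read along the chain between those two atoms. C1-C8 is drawn single on the left and double on the right, so C1-C8 rises to a double bond. C8-C4 is drawn double on the left, and C8-C4 drops to a single bond. C4-C6 rises to a double bond, and C6-N5 drops to a single bond. C4 and C8 belong to a five-membered carbon ring on both sides of the arrow, and the ring with the oxygen atom stays on N5, drawn alike on both sides.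

As drawn, from left to right, this step is a [1,5] sigmatropic shift of hydrogen from a methyl group, cis to the imine carbon and facing the lone pair of nitrogen, to the nitrogen of a 1-azadiene, giving a dienamine.

The saddle point and the minima on both sides were optimised at B3LYP-D3(BJ)/def2-SVP in gas phase, and every other level here is a single point on those structures. What barrier does each level give for this step? What reaction energy comes with it? And how far does each level stand from the geometry's own?

For the numbers that now enter, unless the sentence names something else, read every energy as electronic energy at B3LYP-D3(BJ)/def2-SVP in the gas phase and every barrier as measured from the reactant at its lowest located minimum. Start at the level of the geometry, where the calculation gives a barrier of 29.4 kcal/mol in electronic energy above the reactant at its lowest located minimum at B3LYP-D3(BJ)/def2-SVP in the gas phase. Beside it stands a reaction energy of 6.7 kcal/mol in electronic energy between the reactant and the product, each at its lowest located minimum at B3LYP-D3(BJ)/def2-SVP in the gas phase.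

Take B3LYP/6-31G(d) next. What does a single point there give? The same structures yield a barrier of 34.5 kcal/mol in electronic energy above the reactant at its lowest located minimum at B3LYP/6-31G(d)//B3LYP-D3(BJ)/def2-SVP in the gas phase. The two ends of the step are separated by a reaction energy of 12.5 kcal/mol in electronic energy between the reactant and the product, each at its lowest located minimum at B3LYP/6-31G(d)//B3LYP-D3(BJ)/def2-SVP in the gas phase. Set against B3LYP-D3(BJ)/def2-SVP, B3LYP/6-31G(d)//B3LYP-D3(BJ)/def2-SVP raises the barrier, counted from the reactant at its lowest located minimum, by 5.1 kcal/mol; both barriers are in electronic energy in the gas phase.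

The next level keeps that basis set and has another functional. Here the step has a barrier of 34.9 kcal/mol in electronic energy above the reactant at its lowest located minimum at M06-2X/6-31G(d)//B3LYP-D3(BJ)/def2-SVP in the gas phase. Its two ends show a reaction energy of 11.1 kcal/mol in electronic energy between the reactant and the product, each at its lowest located minimum at M06-2X/6-31G(d)//B3LYP-D3(BJ)/def2-SVP in the gas phase. Set against B3LYP-D3(BJ)/def2-SVP, M06-2X/6-31G(d)//B3LYP-D3(BJ)/def2-SVP raises the barrier, counted from the reactant at its lowest located minimum, by 5.5 kcal/mol; both barriers are in electronic energy in the gas phase.

Now both functional and basis set change. The step comes out with a barrier of 30.8 kcal/mol in electronic energy above the reactant at its lowest located minimum at ωB97X-D/def2-SVP//B3LYP-D3(BJ)/def2-SVP in the gas phase. For its two ends the calculation has a reaction energy of 6.7 kcal/mol in electronic energy between the reactant and the product, each at its lowest located minimum at ωB97X-D/def2-SVP//B3LYP-D3(BJ)/def2-SVP in the gas phase. Set against B3LYP-D3(BJ)/def2-SVP, ωB97X-D/def2-SVP//B3LYP-D3(BJ)/def2-SVP raises the barrier, counted from the reactant at its lowest located minimum, by 1.4 kcal/mol; both barriers are in electronic energy in the gas phase.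

One level remains, ωB97M-V/def2-TZVP. What does it give on these structures? It yields a barrier of 33.7 kcal/mol in electronic energy above the reactant at its lowest located minimum at ωB97M-V/def2-TZVP//B3LYP-D3(BJ)/def2-SVP in the gas phase. The ends of the step stand apart by a reaction energy of 8.2 kcal/mol in electronic energy between the reactant and the product, each at its lowest located minimum at ωB97M-V/def2-TZVP//B3LYP-D3(BJ)/def2-SVP in the gas phase. Set against B3LYP-D3(BJ)/def2-SVP, ωB97M-V/def2-TZVP//B3LYP-D3(BJ)/def2-SVP raises the barrier, counted from the reactant at its lowest located minimum, by 4.3 kcal/mol; both barriers are in electronic energy in the gas phase.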